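I start with what is drawn. The reactant is `Clc1ccccc1[C:9]([O:3][CH2:6][CH:2]=[CH2:1])=[CH2:8]`. C9 carries three things: the ring with the chlorine next to the point of attachment, the oxygen O3, and the terminal methylene C8 through a double bond. O3 is tied on its other side to C6, a methylene. C6 is bonded to C2, and C2 is doubly bonded to the terminal carbon C1. So I have an allyl group on oxygen and a vinyl ether on the other side of that oxygen.

The product is `Clc1ccccc1[C:9](=[O:3])[CH2:8][CH2:1][CH:2]=[CH2:6]`. I compare atom by atom. C8-C1 forms. O3-C6 breaks. C9-O3 rises to a double bond, and C6-C2 rises to a double bond. C8-C9 drops to a single bond, and C2-C1 drops to a single bond. The reacting atoms C1, C2, C6, O3, C9 and C8 make a ring of six atoms at the transition state, and the shape asked about is the boat.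

What would one expect with the structures alone? The forecaster reasoned that this is a pericyclic shift through one cyclic transition state. It reasoned that the two main bond changes would overlap continuously, so the path should run in one stage with no intermediate. The forecaster thought the boat should cost more than the chair of a parent allyl vinyl ether. It reasoned that the aryl group on C9 would conjugate with the enol ether and with the growing carbonyl, so the barrier should come down somewhat from that parent value. The forecaster mistakenly argued that a conjugating group at C9 would push the transition state toward a dissociative kind (conjugation there tends, if anything, to make it more associative), so on that premise O3-C6 was expected to change before C8-C1. In the forecaster's view the overall geometry at the top should still lie midway between the two ends, so the guess was a central transition state.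

Now I walk the path. I need conventions before any number. For the energies, the level is B3LYP-D3(BJ)/def2-SVP in the gas phase and the energies are given in electronic energy, unless something else is named; a barrier is counted from the minimum at the reactant end of the path. For the bonds, the charges are IAO charges and the bond orders are of Wiberg's kind, in the IAO basis.

I look at the reactant end, at the gap between the two terminal carbons and at the ether bond: at 3% of the stretch of the path in which the bonds change the electronic energy at B3LYP-D3(BJ)/def2-SVP in the gas phase is 14.0 kcal/mol above the minimum at the reactant end of the path, with C8-C1 at 2.72 Å (bond order 0.04), O3-C6 at 1.49 Å (0.87).

Where is the top? In the calculation, the transition state comes at 40% of the stretch of the path in which the bonds change. The climb to it is a barrier in electronic energy above the minimum at the reactant end of the path at B3LYP-D3(BJ)/def2-SVP in the gas phase that comes to 27.0 kcal/mol. Single points on the same geometry yield a barrier in electronic energy above the minimum at the reactant end of the path at ωB97M-V/def2-TZVP//B3LYP-D3(BJ)/def2-SVP in the gas phase that comes to 32.9 kcal/mol. On the height, the blind forecast of 29.0 kcal/mol for the barrier in electronic energy above the minimum at the reactant end of the path at B3LYP-D3(BJ)/def2-SVP in the gas phase was 2.0 kcal/mol too high, which counts as a hit.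

How do the two bonds stand against each other at the top? There, O3-C6 is further along than C8-C1 at the transition state. The blind forecast that the transition state would be central holds: judged by how far the bond changes have come, the transition state is central.

Next I want the midpoints of each change. For the ether bond, O3-C6 is half changed at 38% of the stretch of the path in which the bonds change. For the new carbon-carbon bond, C8-C1 is half changed at 54% of that stretch. As to the sequence, the blind forecast that O3-C6 would change before C8-C1 along the path has the numbers leaning its way: they put O3-C6 ahead, though not by enough on every measure for a firm call.

I move on toward the product side and check the same two distances again: at 77% of the stretch of the path in which the bonds change the electronic energy at B3LYP-D3(BJ)/def2-SVP in the gas phase is 10.7 kcal/mol above the minimum at the reactant end of the path, with C8-C1 at 1.93 Å (bond order 0.77), O3-C6 at 2.27 Å (0.09).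

One question is left, the number of stages. Regarding the shape of the path, the blind forecast that the path would run in one stage holds: along the path the bonds change in one stage.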